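`C[CH:1]=[N+:9]=[N-:6].CC(=O)C1=CC(=O)[CH:5]=[CH:4]C1=O`

Ring of atoms where the bonds change: at the saddle point it has five, C1, N9, N6, C5 and C4, and the reaction that builds it is `C[CH:1]=[N+:9]=[N-:6].CC(=O)C1=CC(=O)[CH:5]=[CH:4]C1=O>>CC(=O)C1=CC(=O)[C@H:5]2[N:6]=[N:9][C@@H:1](C)[C@H:4]2C1=O`.

Left partner: diazoethane, `C[CH:1]=[N+:9]=[N-:6]`. C1 carries the methyl group and one hydrogen and is double-bonded to N9. N9 bears the plus charge and is double-bonded to the terminal N6, which bears the minus charge.

Right partner: an acetyl-substituted quinone, `CC(=O)C1=CC(=O)[CH:5]=[CH:4]C1=O`. Its six-membered carbon ring holds two ketone carbonyls and two carbon-carbon double bonds. One of those double bonds has the acetyl group on one of its carbons. The other is C4-C5, with one hydrogen on each carbon. C4 is bonded to the carbonyl carbon that is joined to the acetyl-bearing ring carbon, and C5 is bonded to the other ring carbonyl.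

Which ends of the two partners meet? Read the product: C1 is now bonded to C4 and N6 to C5, so C1-C4 and N6-C5 are the two new bonds. C1 now holds four single bonds, to its methyl carbon, a hydrogen, N9 and C4. N9 and N6 are drawn doubly bonded on both sides of the arrow, but in the product they form a neutral azo unit and the formal charges are gone. The new ring is fused to the six-membered ring along C4-C5. C1, C4 and C5 are drawn as stereocentres, each with one hydrogen. The acetyl-bearing double bond and all three carbonyl groups appear unchanged on the product side.

How high is the barrier for this step?

No structure was relaxed in a solvent: each number there rests on single points at the gas-phase geometries and is set against the gas phase; energies are electronic, at B3LYP-D3(BJ)/def2-SVP, the barrier counted from the complex of the two partners; 0.5 kcal/mol or less counts as about the same.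

The calculation gives the step a barrier of 12.2 kcal/mol in the gas phase.

In acetonitrile the conductor-like model lowers the barrier by 2.5 kcal/mol and SMD lowers it by 2.4 kcal/mol.

In toluene the conductor-like model lowers the barrier by 1.3 kcal/mol and SMD lowers it by 0.9 kcal/mol.

Of the two solvents in the conductor-like model, acetonitrile gives the lower barrier, by 1.2 kcal/mol.

C5 is the ring carbon that ends up bonded to nitrogen, and C4 the one that ends up bonded to carbon.

Charges are IAO charges.

The labelled atoms are C1, the diazo carbon with its methyl group, N9 and N6 of the diazo unit, and C4 and C5, the two alkene carbons of the quinone ring; at them C1-C4 and N6-C5 form, C1-N9 drops to a single bond, and C4-C5 drops to a single bond.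

At the transition state the labelled atoms bear 0.20 e less charge, signs aside, than at the reactant end of the path.

Take 100 steps computed alike whose labelled atoms bear over 0.10 e less charge, signs aside, at the transition state: acetonitrile in the conductor-like model lowers the barrier in 31 of them, leaves it about the same in 35 and raises it in 34; this step is among the 31 with the lower barrier; in SMD acetonitrile lowers this step's barrier.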